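`C[CH:5]=O.[H]/[N:8]=[CH:4]/[N:7]=[C:3]=O`

Two bonds have to be made, C3-C5 and N8-H5, and one, C5-H5, has to be broken. C5 is the carbonyl carbon of `C[CH:5]=O` and H5 is the hydrogen it bears. C3 is the central carbon of the isocyanate group in `[H]/[N:8]=[CH:4]/[N:7]=[C:3]=O`, and N8 is the imine nitrogen at the other end of the chain that runs from C3 through N7 and C4.

What does the product look like? In `C[C:5](=O)[C:3](=O)/[N:7]=[CH:4]\[NH2:8]` the acetyl carbon C5 is joined to C3, and N8 carries the former H5 beside the hydrogen it already had. Along the chain, N8-C4 drops to a single bond, C4-N7 rises to a double bond, and C3-N7 drops to a single bond.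

How are the reacting atoms arranged at the saddle point? C5, H5, N8, C4, N7 and C3 form a ring of six atoms there, so the hydrogen passes from carbon to nitrogen in the same step in which the two carbons are joined.

At which level were the structures found, and how are the energies counted? The convention is this: barriers are counted from the separated molecules; unless something else is named they are given in electronic energy, in the gas phase, at B3LYP-D3(BJ)/def2-SVP.

How high is the barrier at this level and at the three others? On this question, with the saddle point and the minima on both sides kept as optimised at B3LYP-D3(BJ)/def2-SVP, the barrier in electronic energy above the separated molecules in the gas phase comes to 35.7 kcal/mol at B3LYP-D3(BJ)/def2-SVP, 41.2 kcal/mol at B3LYP/def2-SVP, 42.7 kcal/mol at M06-2X/def2-TZVP and 42.6 kcal/mol at ωB97M-V/def2-TZVP.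

What is the share of the dispersion term in the number of the geometry's own level? According to the calculation, at B3LYP-D3(BJ)/def2-SVP, in electronic energy, the D3(BJ) dispersion term lowers the barrier, counted from the separated molecules, by 5.5 kcal/mol.

How does the barrier differ when the level is changed to the two with the triple-zeta basis set? For one of them, set against B3LYP-D3(BJ)/def2-SVP, M06-2X/def2-TZVP//B3LYP-D3(BJ)/def2-SVP raises the barrier, counted from the separated molecules, by 7.0 kcal/mol, both in electronic energy in the gas phase.

And for the remaining level? Here, set against B3LYP-D3(BJ)/def2-SVP, ωB97M-V/def2-TZVP//B3LYP-D3(BJ)/def2-SVP raises the barrier, counted from the separated molecules, by 6.9 kcal/mol, both in electronic energy in the gas phase.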